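What could the forecaster see, and what was hidden from it? It saw the two structures, `C/[C:4](O)=[C:2](\N)[C:1](=[O:5])[NH2:8]` and `C[C@:4](O)([C:2](N)=[C:1]=[O:5])[NH2:8]`, the list of bonds that change, and the method. It saw no length, no energy and no bond order.

From the drawings alone the outline is plain. The amino nitrogen N8 sits on the carbonyl carbon C1 in the reactant and on C4 in the product. C4-N8 forms and C1-N8 breaks. C4 carries a methyl and a hydroxyl group, and C2 stands between C4 and C1, so the reacting atoms C1, C2, C4 and N8 must close a ring of four atoms on the way.

What did the forecaster make of this? The forecaster reasoned that a shift of nitrogen through so tight a ring should be costly. It reasoned that the reactant's conjugation from the amino and hydroxyl groups through C2 into the carbonyl group would be largely destroyed, and that this should push the barrier upward, though it was mistaken to include the amino group on C2, which donates toward C4 and not into the carbonyl group. The forecaster expected a product lying high above the reactant, and it inferred that the transition state should be late. It therefore expected the old bond from nitrogen to be stretched well beyond a normal single bond. The new bond was expected to be somewhat shorter than the old one.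

What has to be known now is the geometry of the saddle point. The calculation gives lengths of 2.03 Å for C4-N8 and 1.53 Å for C1-N8 at the transition state. For reference, it puts C1-N8 at 1.36 Å at the reactant end of the path and C4-N8 at 1.45 Å at the product end of the path. Is this a true saddle point, and what moves in it? The calculation finds a single imaginary frequency of 415i cm-1, and C4-N8 makes up 95% of the stretching of the two forming and breaking bonds in the imaginary mode.

How far have the bonds changed there? A convention is needed for that: bond orders are Wiberg bond orders in the IAO basis and charges are IAO charges, at B3LYP-D3(BJ)/def2-SVP. The calculation gives a C4-N8 bond order of 0.41 at the transition state and a C1-N8 bond order of 0.83. On the scale from reactant to product, the two forming and breaking bonds have made 37% of their change in bond order on average.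

How high is the climb? Here too a convention comes ahead of the number: barriers are counted from the minimum at the reactant end of the path; unless something else is named they are given in electronic energy, in the gas phase, at ωB97M-V/def2-TZVP//B3LYP-D3(BJ)/def2-SVP. The calculation gives a barrier of 58.1 kcal/mol in electronic energy above the minimum at the reactant end of the path at ωB97M-V/def2-TZVP//B3LYP-D3(BJ)/def2-SVP in the gas phase.

Now the guesses, one at a time. On the height: the blind forecast of 58.0 kcal/mol for the barrier in electronic energy above the minimum at the reactant end of the path at ωB97M-V/def2-TZVP//B3LYP-D3(BJ)/def2-SVP in the gas phase came out 0.1 kcal/mol too low, which counts as a hit. On the new bond to nitrogen: the blind forecast of 1.92 Å for C4-N8 at the transition state came out 0.11 Å too short, which counts as a hit. On the old bond to nitrogen: the forecast of 2.05 Å for C1-N8 came out 0.52 Å too long. On where the saddle point lies along the path: the blind forecast that the transition state would be late does not hold: this is an early transition state.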